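Question: for the six-membered ring closure `CO/[CH:9]=[CH:3]/[CH:4]=[CH2:5].O=C[CH:7]=[CH2:6]>>CO[C@H:9]1[CH:3]=[CH:4][CH2:5][C@H:7](C=O)[CH2:6]1`, how high is the barrier, what lengths do the two new bonds have at the saddle point, and where on the path does that point lie?

On seeing the structures, the forecaster thought of a single ring-closing addition. The bonds C5-C7 and C9-C6 form. C5-C4 and C3-C9 each drop to a single bond, and so does C7-C6. C4-C3 rises to a double bond. The methoxy group stands on C9 and the aldehyde group on C7, so in the product ring the two substituted carbons are separated by C6.

The forecaster reasoned that the methoxy group should make the four-carbon partner rich in electrons, and that the aldehyde should make the other partner poor in electrons. It reasoned that this placing of the substituents could not support both new bonds equally. The forecaster argued that an advance of C9-C6 would put negative charge on C7, where the aldehyde could carry it. The forecaster held that an advance of C5-C7 would put positive charge on C9 beside the methoxy group, but that C6 would then carry negative charge with nothing to support it. The forecaster judged that the aldehyde's help should count for more, so it expected C9-C6 to be the shorter contact and C5-C7 the longer one. The forecaster expected the exo, s-cis approach and the placing of the substituents to add something to the barrier. The forecaster also expected a transition state that would come early on the path.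

Now the calculation. To fix the names, partner A is `[CH2:5]=[CH:4]/[CH:3]=[CH:9]/OC`, which bears C3, C4, C5 and C9, and partner B is `[CH2:6]=[CH:7]C=O`, which bears C6 and C7. The reacting atoms form a ring of six at an exo saddle point, with the aldehyde's carbonyl group s-cis to the C7-C6 double bond, and the path runs in one stage. The calculation gives lengths of 2.40 Å for C5-C7 and 2.08 Å for C9-C6 at the transition state, with a single imaginary frequency of 466i cm-1. On bond orders and charges, the bond orders are of Wiberg's kind, in the IAO basis and the charges are IAO charges, at B3LYP-D3(BJ)/def2-SVP. The calculation finds a C5-C7 bond order of 0.29 at the transition state and a C9-C6 bond order of 0.44. Over both new bonds, on average the two forming bonds stand at 37% of their change in bond order. On the flow of electrons between the molecules, the calculation finds that partner A has given up 0.15 e of charge at the transition state. The frontier orbitals show that the gap from the HOMO of partner B to the LUMO of partner A at B3LYP-D3(BJ)/def2-SVP, 6.6 eV, is larger than the gap from the HOMO of partner A to the LUMO of partner B at B3LYP-D3(BJ)/def2-SVP, 3.6 eV.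

For the energies, barriers are counted from the separated molecules; unless something else is named they are given in electronic energy, in the gas phase, at ωB97M-V/def2-TZVP//B3LYP-D3(BJ)/def2-SVP. The calculation gives a 19.0 kcal/mol barrier in electronic energy above the separated molecules at ωB97M-V/def2-TZVP//B3LYP-D3(BJ)/def2-SVP in the gas phase. Across the methods, the same saddle point gives a barrier in electronic energy above the separated molecules in the gas phase of 12.4 kcal/mol at B3LYP-D3(BJ)/def2-SVP, 15.1 kcal/mol at M06-2X/def2-SVP, 16.3 kcal/mol at ωB97X-D/def2-SVP, 19.9 kcal/mol at ωB97X-D/def2-TZVP and 19.0 kcal/mol at ωB97M-V/def2-TZVP. Split into its parts, the 22.0 kcal/mol of electronic energy to distort partner A, the 11.8 kcal/mol of electronic energy to distort partner B and the electronic interaction energy of -21.4 kcal/mol between them add up to the barrier of 12.4 kcal/mol in electronic energy above the separated molecules at B3LYP-D3(BJ)/def2-SVP in the gas phase. For the whole step the calculation gives a reaction energy of -41.2 kcal/mol in electronic energy between the separate, relaxed molecules of the two sides at ωB97M-V/def2-TZVP//B3LYP-D3(BJ)/def2-SVP in the gas phase.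

The verdicts follow, guess by guess. On the height of the climb, the blind forecast of 15.5 kcal/mol for the barrier in electronic energy above the separated molecules at ωB97M-V/def2-TZVP//B3LYP-D3(BJ)/def2-SVP in the gas phase came out 3.5 kcal/mol too low. On the contact at the unsubstituted end of partner A, the blind forecast of 2.38 Å for C5-C7 at the transition state came out 0.02 Å too short, which counts as a hit. On the contact at the methoxy-bearing carbon, the forecast of 2.17 Å for C9-C6 came out 0.09 Å too long, which counts as a hit. On the place of the saddle point along the path, the blind forecast that the transition state would be early holds: the saddle point is early.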